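What is the barrier of this step in two kinds of calculation, and what do I allow for on a next step of its class?

Start with the bonds that have to be made and broken in `C[Si:4](C)(C)[O:1]/[CH:8]=[CH:2]\[C:5](c1ncco1)=[O:7]>>C[Si:4](C)(C)[O:7]/[C:5](c1ncco1)=[CH:2]\[CH:8]=[O:1]`: O7-Si4 forms and O1-Si4 breaks. The step drawn here, read from left to right, is a 1,5-shift of a silyl group between the two oxygens of a silyl enol ether of a 1,3-dicarbonyl compound.

Read the reactant outward from the silicon. Si4 carries three methyl groups and one oxygen, O1. O1 is joined to C8, and C8 bears one hydrogen and a double bond to C2. C2 bears one hydrogen as well, and a single bond to C5. C5 is a carbonyl carbon: it has a double bond to O7 and a single bond to an oxazole ring. That ring has five members, and C5 is attached at the ring carbon between its nitrogen and its oxygen. On the C8-C2 double bond, as drawn, O1 and C5 stand on the same side. The chain of O1, C8, C2, C5 and O7 links the two oxygens.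

The passage of Si4 from O1 to O7 comes with changes along that chain. C5-C2 rises to a double bond. C8-O1 rises to a double bond. O7-C5 drops to a single bond, and C2-C8 drops to a single bond. The oxazole ring and the three methyl groups stay as drawn on both sides.

In the product, Si4 sits on O7, C5 bears O7, the oxazole ring and the new double bond to C2, and C8 with its hydrogen is an aldehyde carbon. O7 and C8 stand on the same side of the C5-C2 double bond as drawn.

Barriers from the reactant at its lowest located minimum, in electronic energy, in the gas phase, on geometries optimised at B3LYP-D3(BJ)/def2-SVP. The barrier of this step: 12.0 kcal/mol at B3LYP-D3(BJ)/def2-SVP; 12.2 kcal/mol at ωB97M-V/def2-TZVP; the move, +0.2 kcal/mol. That move has a median of +0.1 kcal/mol in its class (96 steps computed alike) and runs from -0.4 kcal/mol to +0.6 kcal/mol in eight of ten: this step lies inside that span. A small median move, +0.1 kcal/mol: what counts on a next step of this class computed alike is the allowance, 0.5 kcal/mol around the barrier at B3LYP-D3(BJ)/def2-SVP with the median added: it held in eight of ten or more of these steps. For this step the sum is 12.1 kcal/mol and the barrier at ωB97M-V/def2-TZVP 12.2 kcal/mol: 0.1 kcal/mol apart, within the allowance; taken as it is, the barrier at B3LYP-D3(BJ)/def2-SVP misses that at ωB97M-V/def2-TZVP by 0.2 kcal/mol; this step is itself among the 96 steps counted.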